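In `COc1cccc(C[C:6]#[CH:4])c1.C[S:9][OH:5]>>COc1cccc(C/[CH:6]=[CH:4]/[S@:9](C)=[O:5])c1`, C4 is the alkyne carbon that carries a hydrogen, and C6, the other alkyne carbon, carries a methylene group attached to a benzene ring that bears a methoxy group. On the other molecule, S9 bears a methyl group and O5, and O5 bears H5. Partner A is `[CH:4]#[C:6]Cc1cccc(OC)c1`, which bears C4 and C6, and partner B is `C[S:9][OH:5]`, which bears O5, H5 and S9. The step drawn here, read from left to right, is a syn addition of a sulfenic acid to an alkyne over five centres, giving the vinyl sulfoxide. As drawn, C6-H5 and C4-S9 form and O5-H5 breaks, in the same step. This raises several questions. Does the path pass through an intermediate? Do the two bonds to H5 change at one pace? How far has each bond come at the saddle point, and which partner gives up electrons?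

The optimised saddle point has C6-H5 at 1.46 Å and C4-S9 at 2.34 Å and O5-H5 at 1.16 Å at the transition state. It also has a single imaginary frequency of 863i cm-1. C6-H5 makes up 56% of the stretching of the three forming and breaking bonds in the imaginary mode, and O5-H5 makes up 43% of the stretching of the three forming and breaking bonds in the imaginary mode. The motion of H5 between O5 and C6 is thus the next thing to follow along the path. The path runs in one stage, and along the path O5-H5 and C6-H5 change together.

To measure progress and electron flow, by bond order is meant the Wiberg bond order in the IAO basis, by charge the IAO charge, at B3LYP-D3(BJ)/def2-SVP. For the hydrogen in transit, at the transition state, O5-H5 and C6-H5 are about equally far along. Across all three bonds, on average the three forming and breaking bonds stand at 40% of their change in bond order at the transition state, and the saddle point is early. Which way has charge moved at this point? Partner B has given up 0.18 e of charge at the transition state, and partner A has taken up 0.18 e of charge at the transition state. On the sulfur, the calculation has a charge of 0.32 e on S9 at the reactant end of the path and a charge of 0.63 e on S9 at the transition state.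

What does it cost to bend each partner into shape? For the energies, unless something else is named, an energy here is a free energy (low modes after Grimme, 1 atm) at ωB97X-D/def2-TZVP on geometries from B3LYP-D3(BJ)/def2-SVP in the gas phase and a barrier is counted from the separated molecules. The electronic distortion energy of partner A at B3LYP-D3(BJ)/def2-SVP in the gas phase, 19.3 kcal/mol, and that of partner B, 18.5 kcal/mol, are about the same. Contact between the bent partners then pays back part of that cost: the 19.3 kcal/mol of electronic energy to distort partner A, the 18.5 kcal/mol of electronic energy to distort partner B and the electronic interaction energy of -28.1 kcal/mol between them add up to the barrier of 9.7 kcal/mol in electronic energy above the separated molecules at B3LYP-D3(BJ)/def2-SVP in the gas phase. How high is the step in free energy? The calculation gives a barrier that comes to 27.7 kcal/mol above the separated molecules, in free energy (low modes after Grimme, 1 atm) at ωB97X-D/def2-TZVP//B3LYP-D3(BJ)/def2-SVP in the gas phase. Where does the step end? The computed profile closes with a reaction energy of -17.5 kcal/mol between the separate, relaxed molecules of the two sides, in free energy (low modes after Grimme, 1 atm) at ωB97X-D/def2-TZVP//B3LYP-D3(BJ)/def2-SVP in the gas phase.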